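From `[CH3:6][OH:7].C/[N:1]=[CH:9]/CC1CCCC1>>[CH2:6]=[O:7].C[NH:1][CH2:9]CC1CCCC1`, the bonds to make are H6-C9 and H7-N1, the bonds to break H6-C6 and O7-H7. As drawn, from left to right, this step is an uncatalysed transfer of two hydrogens from an alcohol to an imine.

Note to self on who is who. The alcohol is methanol, `[CH3:6][OH:7]`: C6 carries three hydrogens, H6 among them, and O7 carries H7. C6 and O7 have no other neighbours, each being bonded to the other through the C6-O7 single bond. The imine is `C/[N:1]=[CH:9]/CC1CCCC1`, and its C9-N1 double bond is the one that receives the two hydrogens. N1 carries a methyl group and, as drawn, no hydrogen. C9 carries one hydrogen and a methylene link. That link leads on to a cyclopentane ring of five carbons, and none of the ring's bonds changes in this step. Neither molecule has a formal charge.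

Keep track of each hydrogen by its label. H7 starts on oxygen O7 and ends on nitrogen N1. H6 starts on carbon C6 and ends on carbon C9. The hydrogen on oxygen goes to nitrogen, then, and the hydrogen on carbon goes to carbon. The four bonds to hydrogen are the whole of the bonds made and broken; the two heavy-atom bonds change order only. C6-O7 rises to a double bond, and C9-N1 drops to a single bond.

New on the product side are formaldehyde, `[CH2:6]=[O:7]`, with two hydrogens left on C6, and the secondary amine `C[NH:1][CH2:9]CC1CCCC1`, where N1 bears the former H7 and C9 now bears two hydrogens, the former H6 among them.

Geometries from B3LYP-D3(BJ)/def2-SVP; on them electronic energies in the gas phase, barriers from the separated molecules. 19.1 kcal/mol at B3LYP-D3(BJ)/def2-SVP, 29.9 kcal/mol at ωB97M-V/def2-TZVP: this step's barrier moves by +10.8 kcal/mol between the two. The class's own record, 92 steps computed alike: a median move of +10.8 kcal/mol, eight of ten from +10.2 kcal/mol to +11.9 kcal/mol: this step lies inside that span. The barrier at B3LYP-D3(BJ)/def2-SVP with the class's median added came within 1.1 kcal/mol of the barrier at ωB97M-V/def2-TZVP in eight of ten or more of these steps: allow for as much on a next step of the class. For this step the sum is 29.9 kcal/mol and the barrier at ωB97M-V/def2-TZVP 29.9 kcal/mol: 0.0 kcal/mol apart, within the allowance; taken as it is, the barrier at B3LYP-D3(BJ)/def2-SVP misses that at ωB97M-V/def2-TZVP by 10.8 kcal/mol; this step is itself among the 92 steps counted.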